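Start with `O=[C:3]1[C@@H:9]2C[C@@H](c3c(F)c(F)c(F)c(F)c3F)[C@@H:2]([CH:5]=[CH:7]2)[O:1]1>>O=[C:3]=[O:1].Fc1c(F)c(F)c([C@@H]2C[CH:9]=[CH:7][CH:5]=[CH:2]2)c(F)c1F`. In the reactant, C2 carries the ring oxygen O1. One neighbour of C2 is C5, and the other bears the pentafluorophenyl group. C9 carries the carbonyl carbon C3, and its other neighbours are C7 and a methylene carbon. Three bridges link C2 and C9: the double bond C7-C5, the ring ester unit through O1 and C3, and the pair made up of the methylene carbon and the carbon with the pentafluorophenyl group.

Which bonds change? C9-C3 breaks, C2-O1 breaks, and carbon dioxide leaves. O1-C3 rises to a double bond. In the remaining ring, C9-C7 and C5-C2 rise to double bonds, and C7-C5 drops to a single bond. The carbon with the pentafluorophenyl group keeps all its drawn bonds.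

The step drawn here, read from left to right, is a retro-Diels-Alder loss of carbon dioxide from the bicyclic adduct of a 2-pyrone and an alkene.

How high is the saddle point on this route, and does "the barrier" name one number or several? Energies are given in electronic energy at ωB97M-V/def2-TZVP//B3LYP-D3(BJ)/def2-SVP in the gas phase, unless something else is named, and a barrier is counted from the reactant at its lowest located minimum. The calculation gives the step a 38.4 kcal/mol barrier in electronic energy above the reactant at its lowest located minimum at ωB97M-V/def2-TZVP//B3LYP-D3(BJ)/def2-SVP in the gas phase.

What becomes of that figure when the bare electronic energy gives way to other kinds of energy? Vibrations at their zero point enter next, and the step then has a 35.9 kcal/mol barrier in electronic energy with zero-point energy above the reactant at its lowest located minimum at ωB97M-V/def2-TZVP//B3LYP-D3(BJ)/def2-SVP in the gas phase. Enthalpy comes with a 36.3 kcal/mol barrier in enthalpy above the reactant at its lowest located minimum at ωB97M-V/def2-TZVP//B3LYP-D3(BJ)/def2-SVP in the gas phase. Free energy brings a 35.3 kcal/mol barrier in free energy (harmonic, 1 atm) above the reactant at its lowest located minimum at ωB97M-V/def2-TZVP//B3LYP-D3(BJ)/def2-SVP in the gas phase.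

How does the treatment of the low modes bear on that free energy? With those modes handled apart, the calculation places the step at a 35.4 kcal/mol barrier in free energy (low modes after Grimme, 1 atm) above the reactant at its lowest located minimum at ωB97M-V/def2-TZVP//B3LYP-D3(BJ)/def2-SVP in the gas phase.

Which standard state do these free energies use? The standard state of a free energy names the fixed pressure of a gas, or the fixed molar concentration of a dissolved species, at which every species is taken. Under the molar standard state, the harmonic treatment comes to a 35.3 kcal/mol barrier in free energy (harmonic, 1 M) above the reactant at its lowest located minimum at ωB97M-V/def2-TZVP//B3LYP-D3(BJ)/def2-SVP in the gas phase. The low-mode treatment under that standard state comes to a 35.4 kcal/mol barrier in free energy (low modes after Grimme, 1 M) above the reactant at its lowest located minimum at ωB97M-V/def2-TZVP//B3LYP-D3(BJ)/def2-SVP in the gas phase.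

From where is the count taken? One molecule stands on the left of the drawn reaction, and two stand on the right. The minimum at the reactant end of the path is a starting point of its own, and from it the step has a 38.4 kcal/mol barrier in electronic energy above the minimum at the reactant end of the path at ωB97M-V/def2-TZVP//B3LYP-D3(BJ)/def2-SVP in the gas phase.

Where does the step lead?

The step shows a reaction energy in electronic energy between the minima at the two ends of the path at ωB97M-V/def2-TZVP//B3LYP-D3(BJ)/def2-SVP in the gas phase that comes to -5.9 kcal/mol.

The same step shows a reaction energy in electronic energy between the minima at the two ends of the path at B3LYP-D3(BJ)/def2-SVP in the gas phase that comes to -8.6 kcal/mol.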